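The bonds that have to be made and broken carry their atom labels in the reaction as drawn: `C[S@@:6](=[N:2]C(=O)CC#N)[C:8](C)(C)[CH3:7]>>C[S:6][NH:2]C(=O)CC#N.C[C:8](C)=[CH2:7]`. The step drawn here, read from left to right, is a syn elimination of a sulfilimine over five centres, the nitrogen taking the beta hydrogen, giving an alkene and a sulfenamide. H7-N2 is the new bond on the product side; H7-C7 and C8-S6 are gone. H7 passes from C7 to N2. The reactant is neutral as drawn, with three groups on S6: a methyl group, a tert-butyl group joined through C8, and N2, held by a double bond. S6 is drawn with a defined configuration. C8 carries three methyl carbons, and C7 is the labelled one, the carbon that bears H7. N2 carries an acyl group, whose carbonyl carbon is joined to a methylene that ends in the cyano group. On the product side stand two separate molecules. The sulfenamide has S6 with its methyl group and a single bond to N2, and S6 is drawn there with no defined configuration; N2 bears the former H7 next to the acyl group. In the alkene, C7-C8 rises to a double bond; C8 bears two methyl groups, and C7 is a methylene end. The comparison is of electronic energies in the gas phase; a reaction energy is the difference between the separate, relaxed molecules of the two sides; both levels are run on one set of geometries, from B3LYP-D3(BJ)/def2-SVP. At B3LYP-D3(BJ)/def2-SVP this step's reaction energy is -0.7 kcal/mol; at B3LYP-D3(BJ)/def2-TZVP it is 1.4 kcal/mol; the shift is +2.1 kcal/mol; the two levels give the reaction energy opposite signs. Over 95 counted steps of this class, the median shift is +3.6 kcal/mol and eight of ten fall between +2.5 kcal/mol and +4.8 kcal/mol; among those counted, this step lies under that span. With a further step of this class in hand, the reaction energy at B3LYP-D3(BJ)/def2-TZVP is estimated as the one at B3LYP-D3(BJ)/def2-SVP plus 3.6 kcal/mol, with a margin of 1.2 kcal/mol, as far as that span reaches from the median; what the margin covers is the shift's spread among the counted steps, not the error of either level. On this step: -0.7 kcal/mol plus 3.6 kcal/mol gives 2.9 kcal/mol; at B3LYP-D3(BJ)/def2-TZVP the calculation gives 1.4 kcal/mol, 1.5 kcal/mol away, outside the margin; if the 3.6 kcal/mol is left out, the gap comes to 2.1 kcal/mol.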